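`N#CC[C:2]#[N+:1][S-:4].c1coc([CH:9]=[O:7])n1`

Two bonds have to be made in this step, C2-C9 and S4-O7, and the drawn reaction shows where they go: `N#CC[C:2]#[N+:1][S-:4].c1coc([CH:9]=[O:7])n1>>N#CC[C:2]1=[N:1][S:4][O:7][C@@H:9]1c1ncco1`. No bond is drawn as broken outright, and neither partner loses an atom. C2-N1 drops to a double bond. C9-O7 drops to a single bond. The formal charges on N1 and S4 are gone in the product. C2 keeps its methylene group with the cyano group, and C9 keeps its hydrogen and the ring that holds oxygen and nitrogen. The product carries a new five-membered ring.

As drawn, from left to right, this step is a 1,3-dipolar cycloaddition of a nitrile sulfide to a carbonyl group. This way round is one of two ways in which these two partners could add; calculation alone does not settle which way such partners take in an experiment.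

How high is the saddle point above the two partners? And what does the word barrier mean here, when one saddle point can be quoted in several kinds of energy? The bare electronic energy is the place to start. The setting, unless another is named: electronic energy, ωB97M-V/def2-TZVP//B3LYP-D3(BJ)/def2-SVP, the gas phase, with a barrier measured from the separated molecules. The calculation gives a barrier of 10.3 kcal/mol at ωB97M-V/def2-TZVP//B3LYP-D3(BJ)/def2-SVP in the gas phase, in electronic energy, above the separated molecules.

What happens to that figure once the vibrations count at their lowest level? Zero-point energy gives a barrier of 11.3 kcal/mol at ωB97M-V/def2-TZVP//B3LYP-D3(BJ)/def2-SVP in the gas phase, in electronic energy with zero-point energy, above the separated molecules.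

Where does enthalpy stand? The enthalpy of activation is the difference in enthalpy between the saddle point and the separated molecules, the heat that has to be supplied at constant pressure to reach the saddle point. For this step the saddle point has a barrier of 10.7 kcal/mol at ωB97M-V/def2-TZVP//B3LYP-D3(BJ)/def2-SVP in the gas phase, in enthalpy, above the separated molecules. Going from electronic energy to enthalpy at B3LYP-D3(BJ)/def2-SVP in the gas phase moves the barrier, counted from the separated molecules, by 0.4 kcal/mol: the two values count as about the same.

How far does the figure move with free energy? The harmonic treatment gives a barrier of 24.4 kcal/mol at ωB97M-V/def2-TZVP//B3LYP-D3(BJ)/def2-SVP in the gas phase, in free energy (harmonic, 1 atm), above the separated molecules. Going from electronic energy to free energy (harmonic, 1 atm) at B3LYP-D3(BJ)/def2-SVP in the gas phase raises the barrier, counted from the separated molecules, by 14.1 kcal/mol.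

Does the handling of the low modes change that? Treated on their own, they give a barrier of 25.2 kcal/mol at ωB97M-V/def2-TZVP//B3LYP-D3(BJ)/def2-SVP in the gas phase, in free energy (low modes after Grimme, 1 atm), above the separated molecules. Going from electronic energy to free energy (low modes after Grimme, 1 atm) at B3LYP-D3(BJ)/def2-SVP in the gas phase raises the barrier, counted from the separated molecules, by 14.9 kcal/mol.

What remains is the standard state. On the concentration scale, the harmonic treatment gives a barrier of 22.5 kcal/mol at ωB97M-V/def2-TZVP//B3LYP-D3(BJ)/def2-SVP in the gas phase, in free energy (harmonic, 1 M), above the separated molecules. The low-mode treatment on that scale gives a barrier of 23.3 kcal/mol at ωB97M-V/def2-TZVP//B3LYP-D3(BJ)/def2-SVP in the gas phase, in free energy (low modes after Grimme, 1 M), above the separated molecules.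

Where does the step lead, once the new ring is closed?

The step ends with a reaction energy of -23.1 kcal/mol at ωB97M-V/def2-TZVP//B3LYP-D3(BJ)/def2-SVP in the gas phase, in electronic energy, between the minima at the two ends of the path.

The same minima give a reaction energy of -8.5 kcal/mol at B3LYP-D3(BJ)/def2-SVP in the gas phase, in electronic energy, between the minima at the two ends of the path.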